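Start with the groups that sit on or next to the reacting atoms in this reaction: `CCC[C:9](=[C:1]=[O:10])[C:5](C)=[O:8].C[C:2](C(F)(F)F)=[O:7]>>CCC[C:9]1=[C:5](C)[O:8][C@:2](C)(C(F)(F)F)[O:7][C:1]1=[O:10]`. As drawn, from left to right, this step is a [4+2] cycloaddition of an alpha-oxoketene with a carbonyl compound to a 1,3-dioxin-4-one.

Take the alpha-oxoketene. C9 carries a propyl group and stands between two carbons: it is double-bonded to the ketene carbon C1 and single-bonded to C5, the carbonyl carbon of an acetyl group. C1 has no substituent of its own; its two neighbours are C9 and the oxygen O10. C5 bears a methyl group and the carbonyl oxygen O8. Reading along the chain gives O8, C5, C9 and C1, with a reacting atom at each end: O8 on one side, C1 on the other.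

The carbonyl compound is a ketone with two different groups on its carbonyl carbon. C2 bears a methyl group and a trifluoromethyl group, and it is double-bonded to O7.

Two bonds form in this step. O8-C2 forms between the acetyl oxygen and the ketone carbon. C1-O7 forms between the ketene carbon and the ketone oxygen. No atom leaves either molecule, and every atom of both turns up in the product.

The bonds already present rearrange to match. C5-C9 rises to a double bond. O8-C5 drops to a single bond. C9-C1 drops to a single bond, and C2-O7 drops to a single bond. C1-O10 is drawn as a double bond on both sides of the arrow.

Now read round the product, starting at C1 and passing through C9, C5, O8, C2 and O7 before returning to C1. That makes a six-membered ring of four carbons and two oxygens. The propyl group stays on C9 and the methyl group stays on C5, with the new double bond running between those two carbons. C1 is now the carbonyl carbon of a ring ester, with O10 outside the ring. C2 sits between the two ring oxygens and still carries its methyl and trifluoromethyl groups, so it has four different groups and is a stereocentre.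

How far a bond has come means the share that it has made of its change in Wiberg bond order between the path's two ends; energies are electronic, at B3LYP-D3(BJ)/def2-SVP, in the gas phase, counted from the complex of the two partners. The barrier comes to 7.1 kcal/mol, the reaction energy to -26.1 kcal/mol. The saddle point in numbers: O8-C2 2.07 Å (bond order 0.22) and C1-O7 2.11 Å (bond order 0.19). The 91 steps of its class, computed alike, have a median of 24% for how far the two forming bonds have come at the saddle point, and eight of ten lie between 21% and 31%; here it is 21% on the mean: this step lies at the lower edge of that span, within a point of its end. These steps split at their median reaction energy, -23.1 kcal/mol: the more downhill half has its saddle points at a median of 23%, the other half at 27%: in this class the bonds have come less far at the saddle points of the more downhill steps; this step is of the more downhill half. Three classes, computed alike and ordered by their median reaction energies, each with that median and, behind it, the median of how far the bonds have come at its saddle points: a gas-phase insertion of a singlet carbene into the O-H bond of a single alcohol molecule, 31 steps: -60.7 kcal/mol, 59%; this step's class, 91 steps: -23.1 kcal/mol, 24%; a 1,5-shift of an acyl group between the two oxygens of an enol ester of a 1,3-dicarbonyl compound, 175 steps: +0.3 kcal/mol, 50%. On a next step of this step's class allow for 7 points to either side of the class's median: eight of ten or more of its steps lie within that; less far the more downhill that next step is.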